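`Fc1ccc(C[S@H+:1][SiH2-:4])cc1>>Fc1ccc(C[S:1][SiH3:4])cc1`

`Fc1ccccc1C[S@@H+:1][SiH2-:4]>>Fc1ccccc1C[S:1][SiH3:4]`

Read from left to right, both reactions drawn here are of one class: each is a shift of a hydrogen from sulfur to silicon in the Lewis adduct of a silylene with a single thiol molecule, the second half of the insertion into the S-H bond, computed in the gas phase.

The single change in connectivity between the two structures is the place of the fluorine on the benzene ring. In the 4-fluorophenyl member it stands on the ring carbon opposite the one that carries the methylene link, and in the 2-fluorophenyl member on the ring carbon right beside that one. Everything else in the two drawings is the same, apart from the reactants' opposite configurations at sulfur, which have no effect on the barriers. Each reactant has a benzyl group on sulfur, with S1 carrying the methylene carbon, the hydrogen H1 and the silicon Si4. S1 is drawn with a formal plus charge, and Si4, which holds two further hydrogens, with a formal minus charge. In both members the Si4-H1 bond forms and the S1-H1 bond breaks, in the same step. S1 and Si4 stay joined. The fluorine sits on none of these atoms and on no atom next to them: counting along the bonds from S1, it stands four bonds away in the 2-fluorophenyl member and six bonds away in the 4-fluorophenyl member. Each product is a neutral sulfide, its sulfur holding the benzyl group and a silyl group with three hydrogens, and the fluorine stays where it was on the ring.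

The level and the medium stay the same throughout: B3LYP-D3(BJ)/def2-SVP, in the gas phase; both kinds of energy rest on the geometries computed at B3LYP-D3(BJ)/def2-SVP, and the harmonic frequencies are computed there too; a gap is called only where it is larger than 1.0 kcal/mol; both members' barriers are counted from the reactant at its lowest located minimum; a zero-point-corrected energy holds the electronic energy and the zero-point energy of the harmonic vibrations.

In electronic energy the barrier is 15.9 kcal/mol for the 4-fluorophenyl member and 17.1 kcal/mol for the 2-fluorophenyl member, a gap of 1.2 kcal/mol with the 4-fluorophenyl member as the lower.

The 4-fluorophenyl member comes to a barrier of 13.6 kcal/mol in the zero-point-corrected energy, the 2-fluorophenyl member to one of 14.8 kcal/mol: the 4-fluorophenyl member has the lower barrier, by 1.2 kcal/mol.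

With the change of the kind of energy the 4-fluorophenyl member's barrier moves by -2.3 kcal/mol and the 2-fluorophenyl member's by -2.3 kcal/mol: taken as the 2-fluorophenyl member's barrier less the 4-fluorophenyl member's, the gap is +1.2 kcal/mol before the change and after, the same to the tenth.

Across 123 counted pairs of 117 reactions in this class, a gap moves by 0.1 kcal/mol in the median where a barrier moves by 2.3 kcal/mol (sizes alone), and by 0.2 kcal/mol or less in eight pairs of ten; 50 of the pairs have a gap that is called in electronic energy: in the zero-point-corrected energy the order is kept in 49 of these, turned round in none and too close to call in 1; the class's count takes in this pair too.

Where a further pair of the class comes in, the gap in electronic energy carries over to the zero-point-corrected energy as it is, within 0.2 kcal/mol in eight cases of ten; a barrier by itself moves by 2.3 kcal/mol in the median, at least twice as far as a gap (0.1 kcal/mol); what is counted is what the change of the kind of energy does to a pair's gap, not the error of the harmonic treatment.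

Worked on this pair: a move of 0.0 kcal/mol, within the allowance of 0.2 kcal/mol; the order of the two holds, with the 4-fluorophenyl member the lower in electronic energy as in the zero-point-corrected energy.

How often such an estimate holds was counted on some computed cases of the class; for further cases it may hold less often.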